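`CC(C)[C@H:3]([CH:7]=[CH2:8])[N+:1](C)(C)[O-:4]>>CC(C)/[CH:3]=[CH:7]/[CH2:8][O:4][N:1](C)C`

`C[N+:1](C)([C@H:3](c1ccccn1)[CH:7]=[CH2:8])[O-:4]>>C[N:1](C)[O:4][CH2:8]/[CH:7]=[CH:3]/c1ccccn1`

The two reactions shown share their class: either one, taken from left to right as drawn, is a [2,3]-Meisenheimer rearrangement of an allylic amine oxide.

The single change between the two structures is the group on C3: an isopropyl group in the isopropyl member, a 2-pyridyl ring in the 2-pyridyl member, bonded to C3 through the ring carbon next to the ring nitrogen. On the left-hand side of each reaction stands an amine oxide. N1 carries a formal positive charge and is bonded to two methyl groups, to C3 and to O4, which carries a formal negative charge. C3 also holds one hydrogen, the changed group and C7, and C7 is joined to the terminal methylene C8 by a double bond. On the right-hand side stands an open chain with both formal charges gone: N1, with its two methyl groups, is bonded to O4, O4 to C8, and C8 to C7. The same bonds change in both members. C8-O4 forms and C3-N1 breaks. C8-C7 drops to a single bond and C7-C3 rises to a double bond, drawn trans. On the left-hand side the changed group stands directly on C3, an atom whose bonds change, and N1 and C7 are its neighbours there. On the right-hand side it stands on C3 again, at the end of the double bond, with C7 as its neighbour among the changing atoms.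

Both reaction energies are defined alike: the difference between the reactant and the product, each at its lowest located minimum, with the left-hand side subtracted; the same structures, those optimised in the gas phase, are used in both media; what is compared throughout is the electronic reaction energy at B3LYP-D3(BJ)/def2-SVP; lower means further towards the negative; at 1.0 kcal/mol or less apart, two reaction energies are too close to call.

The isopropyl member has a reaction energy of -17.4 kcal/mol in the gas phase, the 2-pyridyl member one of -18.2 kcal/mol, 0.8 kcal/mol from each other: no lower member is named.

Taken in a conductor-like polarizable continuum model of toluene, the reaction energy is -14.1 kcal/mol in the isopropyl member's case and -15.6 kcal/mol in the 2-pyridyl member's: the 2-pyridyl member is lower in reaction energy by 1.5 kcal/mol.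

The difference, the 2-pyridyl member's reaction energy less the isopropyl member's, is itself a reaction energy: that of a formal exchange, the 2-pyridyl member's reaction run forwards and the isopropyl member's run backwards.

The shifts from the gas phase to the conductor-like model of toluene are +3.3 kcal/mol (the isopropyl member) and +2.6 kcal/mol (the 2-pyridyl member); the difference reads -0.8 kcal/mol in the gas phase and -1.5 kcal/mol in the conductor-like model of toluene and so changes by 0.7 kcal/mol.

For 128 counted pairs from 81 reactions of the class, this change of medium shifts a reaction energy by 3.6 kcal/mol and the difference within a pair by 0.4 kcal/mol, median sizes; in eight pairs out of ten the difference changes by at most 0.7 kcal/mol; 81 pairs can be ranked in the gas phase, and in the conductor-like model of toluene the ranking is unchanged in 77, reversed in none and lost, as too close, in 4; this pair was itself counted for the class.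

In the case of one more pair from this class, take the difference in the conductor-like model of toluene to be its value in the gas phase: within 0.7 kcal/mol of that value eight times out of ten; the ranking is kept in 77 of 81 ranked pairs; single reaction energies are shifted at least twice as much, 3.6 kcal/mol against 0.4 kcal/mol in the median; the accuracy of the continuum model is not what these counts test.

For this pair the rule is off by 0.7 kcal/mol, a miss within the 0.7 kcal/mol that covers eight pairs in ten; no ranking can be given in the gas phase; in the conductor-like model of toluene the 2-pyridyl member is the lower.

How often such an estimate holds was counted on some computed cases of the class; for further cases it may hold less often.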